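`C/[N:4]=[N+:2](\C)[N-:1]C(=O)CC#N.FC(F)(F)[C:9]#[CH:7]>>C[N:4]1[N:2](C)[N:1](C(=O)CC#N)[C:9](C(F)(F)F)=[CH:7]1`

`C/[N:4]=[N+:2](\C)[N-:1]C(=O)CC#N.C[C:9]#[CH:7]>>C[N:4]1[N:2](C)[N:1](C(=O)CC#N)[C:9](C)=[CH:7]1`

The pair shown is made of two reactions of a single class: from left to right as drawn, a 1,3-dipolar cycloaddition of an azimine to an alkyne each time.

The single change between the two structures is one group: trifluoromethyl in the trifluoromethyl member, methyl in the methyl member. Each left-hand side holds two separate molecules. One is the azimine, the same in both members, an open chain of three nitrogens: N4 bears a methyl group and is doubly bonded to N2; N2 bears a methyl group and a formal positive charge; N1 bears a formal negative charge and an acyl group that ends in a cyano group. The other is a terminal alkyne, with hydrogen on C7 and the varied group on C9. Each right-hand side holds one molecule, a five-membered ring of N4, N2, N1, C9 and C7, with no formal charges. The right-hand side has two bonds that the left-hand side lacks: N4-C7 forms, and N1-C9 forms. No bond is gone as drawn. N4-N2 drops to a single bond. C7-C9 is a triple bond on the left-hand side and a double bond on the right-hand side. The varied group stands on C9 on both sides of each reaction, and so on an atom whose bonds change; in the ring, C9 is bonded to N1 and C7.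

Which member has the lower, that is the more negative, reaction energy is said only for differences above 1.0 kcal/mol; the level B3LYP-D3(BJ)/def2-SVP and the gas phase are common to the four reaction energies; reactants and products keep the structures optimised at B3LYP-D3(BJ)/def2-SVP, where their harmonic frequencies are computed as well; both reaction energies are defined alike: the difference between the separate, relaxed molecules of the two sides, with the left-hand side subtracted; the conditions behind a free energy are an ideal gas at 1 atm for each molecule, and 298.15 K; a product that is one molecule has less free motion than the two reactants had, and only the free energy counts that loss of entropy.

Taken in electronic energy, the reaction energy is -65.2 kcal/mol in the trifluoromethyl member's case and -61.9 kcal/mol in the methyl member's: the trifluoromethyl member is lower in reaction energy by 3.3 kcal/mol.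

In free energy the trifluoromethyl member shows a reaction energy of -48.5 kcal/mol, the methyl member one of -45.3 kcal/mol: a difference of 3.2 kcal/mol, and the trifluoromethyl member lies lower.

The difference, the methyl member's reaction energy less the trifluoromethyl member's, is what a formal exchange would cost or give: the methyl member's reaction forwards together with the trifluoromethyl member's backwards.

The trifluoromethyl member's reaction energy shifts by +16.7 kcal/mol between electronic energy and free energy; the methyl member's shifts by +16.6 kcal/mol; the difference between the two changes by 0.1 kcal/mol, from +3.3 kcal/mol to +3.2 kcal/mol.

The count for this class covers 570 pairs built from 377 reactions: 0.7 kcal/mol is the median size of a difference's change, 17.1 kcal/mol that of a reaction energy's shift; in eight pairs out of ten the change is 1.3 kcal/mol or less; of 447 pairs with a lower member in electronic energy, that member is still the lower in free energy in 418, the other one in 1, and the call is too close in 28; this pair is part of that count.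

For a pair of the class that was not counted, carry the difference in electronic energy over unchanged; eight times out of ten the difference in free energy lies within 1.3 kcal/mol of that; of the 447 ranked pairs the ranking survives in 418; single reaction energies are shifted at least twice as much, 17.1 kcal/mol against 0.7 kcal/mol in the median; whether the harmonic treatment is right in itself, these counts do not say.

Held against that rule, this pair's difference changes by 0.1 kcal/mol, within the rule's 1.3 kcal/mol; and the trifluoromethyl member keeps the lower reaction energy from electronic energy to free energy.

How often such an estimate holds was counted on some computed cases of the class; for further cases it may hold less often.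

With the geometries unchanged, a better level, ωB97M-V/def2-TZVP, gives electronic reaction energies of -62.8 kcal/mol for the trifluoromethyl member and -60.6 kcal/mol for the methyl member.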